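`C=[C:4](C/[C:2](C)=[CH:1]\C)[CH:6]=O`

The bonds of this step change in a ring of four reacting atoms at the saddle point, C1, C2, C4 and C6, and the reaction as drawn is `C=[C:4](C/[C:2](C)=[CH:1]\C)[CH:6]=O>>C=[C:4]1C[C:2]1(C)[CH:1](C)[CH:6]=O`. A class here gathers steps in which the same bonds change; in this step two carbon-carbon bonds form, a carbon-carbon bond breaks and a carbon-carbon double bond becomes a single bond; its fellow members are steps that start from one molecule, from a public data set, recomputed here. In the steps of one class the same bonds change and the same ones share an atom; the members have at most 10 non-hydrogen atoms.

The reactant `C=[C:4]([CH:6]=O)C/[C:2](C)=[CH:1]\C` is an open-chain aldehyde with two carbon-carbon double bonds, and a single methylene group links them. C4 carries the formyl carbon C6, a terminal methylene group as its double-bond partner, and the linking methylene group. C2 carries the linking group and a methyl group, and its double bond runs to C1, which bears one methyl group and one hydrogen. Of the four bonds that change, C4-C6 breaks, detaching the formyl carbon from C4. C6-C1 forms, placing the formyl group on C1. C4-C2 forms across the linking methylene group, and C2-C1 drops to a single bond. The product `C=[C:4]1C[C:2]1(C)[CH:1](C)[CH:6]=O` is a cyclopropane whose three ring carbons are C4, C2 and the linking methylene carbon. In it C4 bears an exocyclic methylene group, C2 bears a methyl group and C1, and C1 is a saturated carbon bearing methyl, hydrogen and the formyl group.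

Measured from the minimum at the reactant end of the path, the two barriers share one level, B3LYP-D3(BJ)/def2-SVP in the gas phase, which also gave geometries and harmonic frequencies; in this class one molecule passes through the saddle point. No vibration is ever at rest; what all of them keep at absolute zero is the zero-point energy, and its change enters the barrier. -1.7 kcal/mol: that is the correction of this step, whose barrier is 75.4 kcal/mol in electronic energy and 73.7 kcal/mol with zero-point energy. The class is counted over 257 steps: their median correction is -2.0 kcal/mol, and four in five of them fall between -3.1 kcal/mol and -1.3 kcal/mol; the step told here lies inside that range. Taking 2.0 kcal/mol off the electronic barrier of each of these steps gave the one with zero-point energy to within 1.1 kcal/mol in at least four cases in five: the margin to keep. On this step the rule predicts 73.4 kcal/mol, the calculation finds 73.7 kcal/mol, 0.3 kcal/mol away, inside the margin.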